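`[O-][N+](=O)c1c2c(cc(c1)C(F)(F)F)c(nc(s2)N1Cc2cccc[c:8]2[CH:9]C1)=O.O=S([CH:1]=[CH2:4])(=O)c1ccccc1`

The first thought on seeing these structures goes to the radical carbon C9 and the alkene carbons C1 and C4: `[O-][N+](=O)c1c2c(cc(c1)C(F)(F)F)c(nc(s2)N1Cc2cccc[c:8]2[CH:9]C1)=O.O=S([CH:1]=[CH2:4])(=O)c1ccccc1>>C1c2[c:8](cccc2)[C@H:9](CN1c1sc2c([N+]([O-])=O)cc(cc2c(=O)n1)C(F)(F)F)[CH2:4][CH:1]S(=O)(=O)c1ccccc1`. The step is an addition of a carbon radical to an alkene that bears an acceptor group. The substrate carries its radical at C9, a carbon of the six-membered nitrogen ring that is bonded to C8 of the fused benzene ring. The phenyl vinyl sulfone carries its sulfonyl group on C1, and C4 is its terminal methylene carbon. One bond is drawn as new, C9-C4.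

The forecaster reasoned that the radical at C9 would be delocalised into the benzene ring through C8, and so fairly stable and not very reactive. It expected part of that delocalisation to be given up in forming the new bond, which would raise the barrier relative to addition by a simple alkyl radical. The forecaster judged the terminal carbon C4 an undemanding partner for a secondary radical. The sulfonyl group should make the alkene electron poor and should offer some stabilisation of the new radical at C1. The forecaster argued that polar assistance would be moderate because the ring nitrogen would be tied up by the heterocycle bearing the nitro and trifluoromethyl groups. It concluded that the radical would be only mildly nucleophilic. The forecaster reasoned that in the gas phase the partners would attract each other through contacts between the sulfone and the electron-poor aromatic system. Some of that attraction should be lost at the transition state, and that loss should add to the barrier. The forecaster judged that a stabilised radical would have a somewhat later transition state than a reactive alkyl radical, and that the forming bond C9-C4 would remain long.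

Both geometries and energies were computed with OrbMol v2, a neural network potential. Throughout, the zero is the complex of the two partners, with gas-phase electronic energy.

For this step the computation shows a 12.4 kcal/mol barrier. The blind forecast of 11.0 kcal/mol for the barrier ended up 1.4 kcal/mol too low. One conformer and arrangement of the partners was followed, and a lower one is not ruled out.

The geometries come next. The alkene unit shows C4-C1 at 1.32 Å at the path's reactant end, with C4-C1 of length 1.36 Å in the transition state and C4-C1 measuring 1.48 Å at the path's product end. On the ring side, the optimised structures have C8-C9 measuring 1.40 Å at the reactant end of the path, with C8-C9 at 1.44 Å at the transition state and C8-C9 measuring 1.51 Å in the path's last minimum. The new bond appears with a C9-C4 separation of 1.56 Å at the path's product end, against C9-C4 measuring 2.16 Å in the transition structure. The forecast of 2.28 Å for C9-C4 ended up 0.12 Å too long. The potential stands in for ωB97M-V/def2-TZVPD.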